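Which groups sit on the reacting atoms? The reaction as drawn is `COC(=O)[C:1](C)=[N+:8]=[N-:4].C[C:3](C)=[S:9]>>COC(=O)[C@@:1]1(C)[N:8]=[N:4][C:3](C)(C)[S:9]1`. In the diazo compound, C1 carries a methyl group and the ester group, whose carbonyl carbon is bonded straight to C1. In the thiocarbonyl compound, C3 carries two methyl groups. As drawn, from left to right, this step is a 1,3-dipolar cycloaddition of a diazo compound to a thiocarbonyl group.

What is each molecule, and where do the formal charges stand? The diazo compound holds a chain of three atoms, C1, N8 and N4, with a double bond from C1 to N8 and a double bond from N8 to N4. N8 bears a positive charge and N4 a negative charge. The other molecule is a neutral thioketone, and S9 is its terminal atom, bonded to C3 alone.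

Which atoms become bonded? The two ends of the chain each take one end of the carbon-sulfur double bond: C1 takes S9, and N4 takes C3. C1-S9 forms. N4-C3 forms.

Which bonds lose order as drawn? C1-N8 drops to a single bond. S9-C3 drops to a single bond. N8 and N4 stand joined by a double bond on both sides of the arrow, and their formal charges are gone from the product.

What is new in the product? It has a neutral five-membered ring of C1, N8, N4, C3 and S9. C1 now bears the methyl group, the ester group, N8 and S9, four different substituents, and the drawn structure gives it one defined configuration. C3 bears its two methyl groups, N4 and S9.

The geometries come from B3LYP-D3(BJ)/def2-SVP; the barriers, electronic energies in the gas phase, count from the separated molecules. At B3LYP-D3(BJ)/def2-SVP this step's barrier is 3.0 kcal/mol, at B3LYP-D3(BJ)/def2-TZVP 6.8 kcal/mol: a move by +3.8 kcal/mol. Of its class 30 steps are computed alike: for them that move has a median of +2.9 kcal/mol, and eight of ten lie between +1.9 kcal/mol and +3.8 kcal/mol: this step lies at the upper edge of that span. What to allow for on a next step of this class computed alike: 1.0 kcal/mol around the barrier at B3LYP-D3(BJ)/def2-SVP with the class's median added, as in eight of ten or more of these steps. For this step too the sum came within the allowance: 5.9 kcal/mol, 0.9 kcal/mol from its barrier at B3LYP-D3(BJ)/def2-TZVP; taken as it is, the barrier at B3LYP-D3(BJ)/def2-SVP misses that at B3LYP-D3(BJ)/def2-TZVP by 3.8 kcal/mol; this step is one of the 30 steps counted.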